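`CO[C:3](=[CH2:9])[O:7][CH2:1][C:4]#[C:2]Cc1ccccc1`

In both reactions the same frame reacts: C3 bears a methoxy group, is double-bonded to the methylene end C9, and is joined through O7 to the methylene carbon C1, and C1 carries the triple bond C4-C2. The benzyl member is drawn as `CO[C:3](=[CH2:9])[O:7][CH2:1][C:4]#[C:2]Cc1ccccc1>>CO[C:3]([CH2:9][C:2](Cc1ccccc1)=[C:4]=[CH2:1])=[O:7]`, and the 3-fluorophenyl member as `CO[C:3](=[CH2:9])[O:7][CH2:1][C:4]#[C:2]c1cccc(F)c1>>CO[C:3]([CH2:9][C:2](c1cccc(F)c1)=[C:4]=[CH2:1])=[O:7]`. In each, C9-C2 forms and O7-C1 breaks in the same step, and the six atoms C9, C3, O7, C1, C4 and C2 form the ring of the transition state. C3-O7 rises to a double bond, C9-C3 drops to a single bond, and C1-C4 gains double-bond character. C4-C2 is drawn triple in the reactant and double in the product, and the product of each reaction is an allene that carries a methyl ester group on a methylene arm.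

Only the group on C2 differs. In the benzyl member a methylene unit links the phenyl ring to C2, and in the 3-fluorophenyl member the ring is bonded to C2 directly. The change therefore sits on an atom that gains a bond, at one end of the forming bond C9-C2. The breaking bond O7-C1 lies further off, with C4 standing between C1 and C2.

What does this exchange do to the barrier? How long are the two reacting bonds at the transition state, how far has each one come, and where does each reaction end?

Unless something else is named, barriers are counted from the minimum at the reactant end of the path and given in electronic energy, in the gas phase, at ωB97M-V/def2-TZVP//B3LYP-D3(BJ)/def2-SVP. In the calculation, going from the benzyl member to the 3-fluorophenyl member raises the barrier in electronic energy above the minimum at the reactant end of the path at ωB97M-V/def2-TZVP//B3LYP-D3(BJ)/def2-SVP in the gas phase by 1.4 kcal/mol, from 21.9 kcal/mol to 23.3 kcal/mol.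

Now the transition states. The group stands on C2. The inquiry opens at C9-C2 and then moves to O7-C1. By bond order is meant the Wiberg bond order in the IAO basis, at B3LYP-D3(BJ)/def2-SVP. In the optimised structures, the two members are about the same in the C9-C2 distance, the O7-C1 distance, the mean share of their change in bond order that the two forming and breaking bonds have made and the synchronicity, all at the transition state. As for the position along the path, the transition state is early in both members.

Where do the two paths end? The reaction energy in electronic energy between the minima at the two ends of the path at ωB97M-V/def2-TZVP//B3LYP-D3(BJ)/def2-SVP in the gas phase for the benzyl member, -41.1 kcal/mol, and that for the 3-fluorophenyl member, -40.7 kcal/mol, are about the same.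

A second pair of barriers closes the comparison. The calculation has a barrier for the benzyl member of 17.2 kcal/mol in electronic energy above the minimum at the reactant end of the path at B3LYP-D3(BJ)/def2-SVP in the gas phase. Beside it stands a barrier for the 3-fluorophenyl member of 18.7 kcal/mol in electronic energy above the minimum at the reactant end of the path at B3LYP-D3(BJ)/def2-SVP in the gas phase.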